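`c1cncc([S@@+:8]([CH2-:9])[CH2:1][CH3:3])c1`

How high is the barrier across five members of one reaction that differ in the group on S8, and which quantity at the transition state differs from member to member? The answer starts from the reaction as drawn for the 3-pyridyl member, `c1cncc([S@@+:8]([CH2-:9])[CH2:1][CH3:3])c1>>c1cncc([S:8][CH3:9])c1.[CH2:1]=[CH2:3]`.

The reactant `[CH2-:9][S@@+:8]([CH2:1][CH3:3])c1cccnc1` has a sulfur atom, S8, with a formal positive charge. S8 is bonded to three carbon atoms: the methylene end C9, which bears a formal negative charge; C1 of an ethyl group, whose outer carbon is C3; and a carbon of the varied group. H3 is bonded to C3 and ends up on C9. One bond forms, H3-C9, and two break, H3-C3 and C1-S8. C3-C1 rises to a double bond. The two-carbon fragment leaves as `C=C`, and S8 keeps C9 and the varied group. All five members share this drawn change.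

What differs is the group on S8, and it is bonded directly to the atom that loses C1. Three members place a six-membered ring there: the 3-pyridyl member, the 2-methoxyphenyl member `[CH2-:9][S@@+:8]([CH2:1][CH3:3])c1ccccc1OC` and the 3-chlorophenyl member `[CH2-:9][S@@+:8]([CH2:1][CH3:3])[c:4]1cccc(Cl)c1`. In the 3-pyridyl ring, the ring nitrogen stands one atom removed from the carbon on S8. The chlorine-bearing carbon of the 3-chlorophenyl ring has that same place. The methoxy group stands on the ring carbon next to the one on S8. In the two remaining members the atom on S8 is a carbon with four single bonds. In the 1,3-dioxolan-2-yl member `[CH2-][S@@+](CC)C1OCCO1`, that carbon has two oxygens of a five-membered ring. In the trifluoromethyl member `[CH2-][S@+](CC)C(F)(F)F`, it has three fluorines.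

Two questions now stand open. How high are the barriers, and what else differs among these members?

For the energies, the setting, unless another is named: electronic energy, ωB97M-V/def2-TZVP//B3LYP-D3(BJ)/def2-SVP, the gas phase, with a barrier measured from the reactant at its lowest located minimum. Within the group of six-membered rings, the barrier in electronic energy above the reactant at its lowest located minimum at ωB97M-V/def2-TZVP//B3LYP-D3(BJ)/def2-SVP in the gas phase for the 3-pyridyl member, 20.8 kcal/mol, and that for the 2-methoxyphenyl member, 21.5 kcal/mol, are about the same. The third ring of that group comes with a 20.7 kcal/mol barrier in electronic energy above the reactant at its lowest located minimum at ωB97M-V/def2-TZVP//B3LYP-D3(BJ)/def2-SVP in the gas phase for the 3-chlorophenyl member. For the two groups joined through a carbon with four single bonds, the barrier in electronic energy above the reactant at its lowest located minimum at ωB97M-V/def2-TZVP//B3LYP-D3(BJ)/def2-SVP in the gas phase for the 1,3-dioxolan-2-yl member, 20.8 kcal/mol, is lower than that for the trifluoromethyl member, 21.9 kcal/mol. The calculation finds a range of 1.2 kcal/mol between the lowest and the highest value of the barrier in electronic energy above the reactant at its lowest located minimum at ωB97M-V/def2-TZVP//B3LYP-D3(BJ)/def2-SVP in the gas phase in the series.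

What does each reaction release on the way to its products? Forming `CSc1cccnc1` comes with a reaction energy of -26.6 kcal/mol in electronic energy between the separate, relaxed molecules of the two sides at ωB97M-V/def2-TZVP//B3LYP-D3(BJ)/def2-SVP in the gas phase for the 3-pyridyl member. The methoxy-bearing product `COc1ccccc1SC` goes with a reaction energy of -25.3 kcal/mol in electronic energy between the separate, relaxed molecules of the two sides at ωB97M-V/def2-TZVP//B3LYP-D3(BJ)/def2-SVP in the gas phase for the 2-methoxyphenyl member. For `CSc1cccc(Cl)c1`, the computed figure is a reaction energy of -26.9 kcal/mol in electronic energy between the separate, relaxed molecules of the two sides at ωB97M-V/def2-TZVP//B3LYP-D3(BJ)/def2-SVP in the gas phase for the 3-chlorophenyl member. The product `CSC1OCCO1` keeps its five-membered ring and comes with a reaction energy of -26.1 kcal/mol in electronic energy between the separate, relaxed molecules of the two sides at ωB97M-V/def2-TZVP//B3LYP-D3(BJ)/def2-SVP in the gas phase for the 1,3-dioxolan-2-yl member. Last stands `CSC(F)(F)F`, with a reaction energy of -27.7 kcal/mol in electronic energy between the separate, relaxed molecules of the two sides at ωB97M-V/def2-TZVP//B3LYP-D3(BJ)/def2-SVP in the gas phase for the trifluoromethyl member.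

Now the transition states themselves. Charges are IAO charges and bond orders are Wiberg bond orders in the IAO basis, at B3LYP-D3(BJ)/def2-SVP. Where on the path do they stand? In the calculation, the transition state is early in all five members.

The varied group touches S8, and the next quantity is the charge on that atom. In rising order of the charge on S8 at the transition state: the 1,3-dioxolan-2-yl member, 0.38 e; the trifluoromethyl member, 0.44 e; the 2-methoxyphenyl member, 0.50 e, and the 3-chlorophenyl member, 0.50 e, and the 3-pyridyl member, 0.50 e, about the same.

Then the bond that S8 is losing: what length does it have? The optimised structures of the two members with a ring nitrogen or a chlorine have C1-S8 measuring 2.30 Å at the transition state of the 3-pyridyl member and C1-S8 measuring 2.30 Å at the transition state of the 3-chlorophenyl member. The next structure has C1-S8 measuring 2.32 Å at the transition state of the 1,3-dioxolan-2-yl member. The remaining two show C1-S8 measuring 2.35 Å at the transition state of the 2-methoxyphenyl member and C1-S8 measuring 2.35 Å at the transition state of the trifluoromethyl member.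

How far has that same bond come in bond order? For the ring nitrogen, C1-S8 stands at 48% of its change in bond order at the transition state of the 3-pyridyl member. With the chlorine, C1-S8 stands at 49% of its change in bond order at the transition state of the 3-chlorophenyl member. In the five-membered ring, C1-S8 stands at 49% of its change in bond order at the transition state of the 1,3-dioxolan-2-yl member. With the methoxy group, C1-S8 stands at 54% of its change in bond order at the transition state of the 2-methoxyphenyl member, and with the three fluorines, C1-S8 stands at 54% of its change in bond order at the transition state of the trifluoromethyl member.

And the hydrogen in transit, taking the trifluoromethyl member as the case? There, H3-C9 stands at 28% of its change in bond order, and H3-C3 stands at 29% of its change in bond order. Set against the sulfur bond, at the transition state of the trifluoromethyl member, H3-C9 is less advanced than C1-S8.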